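Question: for the cycloaddition of `Clc1ccco1` with `C=C(Br)C=O`, how does the computed barrier depend on the level at which the energy is evaluated?

Answer. Start from the structures, `Cl[c:7]1o[cH:9][cH:6][cH:1]1.O=C[C:3](Br)=[CH2:5]>>O=C[C@:3]1(Br)[C@H:9]2O[C@:7](Cl)([CH:1]=[CH:6]2)[CH2:5]1`. In the furan, C7 carries the chlorine and is joined to the ring oxygen; C9, on the other side of that oxygen, carries a hydrogen, and C1 and C6 are the two remaining ring carbons. In the second molecule, C3 bears both the bromine and the aldehyde group, and C5 is a plain methylene end. Two bonds form: C7-C5 is a new bond, and C9-C3 is a new bond. Within the furan, C7-C1 drops to a single bond and C6-C9 drops to a single bond, while C1-C6 rises to a double bond. The alkene bond C5-C3 drops to a single bond. The product `O=C[C@@:3]1(Br)[CH2:5][C@@:7]2(Cl)[CH:1]=[CH:6][C@@H:9]1O2` is an oxygen-bridged bicycle with chlorine at the bridgehead C7 and with bromine and the aldehyde group on C3. At the saddle point the reacting atoms form a ring of six atoms, in the endo arrangement, with the aldehyde partner s-cis.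

The saddle point and the minima on both sides were optimised at B3LYP-D3(BJ)/def2-SVP; every other level is a single point on those geometries. What is open is this: how high is the barrier at the geometry's own level, what does each other level give, and which way and by how much does each differ from the geometry's own?

On conventions, energies are given in electronic energy at B3LYP-D3(BJ)/def2-SVP in the gas phase, unless something else is named, and a barrier is counted from the separated molecules. The optimisation level itself yields a barrier of 11.8 kcal/mol in electronic energy above the separated molecules at B3LYP-D3(BJ)/def2-SVP in the gas phase.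

Now the other levels, one after another. The series of single points opens with a barrier of 20.8 kcal/mol in electronic energy above the separated molecules at B3LYP/6-31G(d)//B3LYP-D3(BJ)/def2-SVP in the gas phase. The calculation then finds a barrier of 21.7 kcal/mol in electronic energy above the separated molecules at B3LYP/def2-SVP//B3LYP-D3(BJ)/def2-SVP in the gas phase. Next comes a barrier of 13.7 kcal/mol in electronic energy above the separated molecules at M06-2X/6-31G(d)//B3LYP-D3(BJ)/def2-SVP in the gas phase. The two remaining single points give a barrier of 17.2 kcal/mol in electronic energy above the separated molecules at ωB97M-V/def2-TZVP//B3LYP-D3(BJ)/def2-SVP in the gas phase and a barrier of 19.4 kcal/mol in electronic energy above the separated molecules at ωB97X-D/def2-TZVP//B3LYP-D3(BJ)/def2-SVP in the gas phase.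

The reaction energies are a separate matter. The geometry's own level has a reaction energy of -11.3 kcal/mol in electronic energy between the separate, relaxed molecules of the two sides at B3LYP-D3(BJ)/def2-SVP in the gas phase. The single points begin with a reaction energy of -4.2 kcal/mol in electronic energy between the separate, relaxed molecules of the two sides at B3LYP/6-31G(d)//B3LYP-D3(BJ)/def2-SVP in the gas phase. Then come a reaction energy of -1.8 kcal/mol in electronic energy between the separate, relaxed molecules of the two sides at B3LYP/def2-SVP//B3LYP-D3(BJ)/def2-SVP in the gas phase and a reaction energy of -17.2 kcal/mol in electronic energy between the separate, relaxed molecules of the two sides at M06-2X/6-31G(d)//B3LYP-D3(BJ)/def2-SVP in the gas phase. The list closes with a reaction energy of -16.1 kcal/mol in electronic energy between the separate, relaxed molecules of the two sides at ωB97M-V/def2-TZVP//B3LYP-D3(BJ)/def2-SVP in the gas phase and a reaction energy of -11.7 kcal/mol in electronic energy between the separate, relaxed molecules of the two sides at ωB97X-D/def2-TZVP//B3LYP-D3(BJ)/def2-SVP in the gas phase.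

Finally the shifts of the barrier, in the same order. Set against B3LYP-D3(BJ)/def2-SVP, B3LYP/6-31G(d)//B3LYP-D3(BJ)/def2-SVP raises the barrier, counted from the separated molecules, by 8.9 kcal/mol, both in electronic energy in the gas phase. Set against B3LYP-D3(BJ)/def2-SVP, B3LYP/def2-SVP//B3LYP-D3(BJ)/def2-SVP raises the barrier, counted from the separated molecules, by 9.8 kcal/mol, both in electronic energy in the gas phase. Set against B3LYP-D3(BJ)/def2-SVP, M06-2X/6-31G(d)//B3LYP-D3(BJ)/def2-SVP raises the barrier, counted from the separated molecules, by 1.9 kcal/mol, both in electronic energy in the gas phase. Set against B3LYP-D3(BJ)/def2-SVP, ωB97M-V/def2-TZVP//B3LYP-D3(BJ)/def2-SVP raises the barrier, counted from the separated molecules, by 5.4 kcal/mol, both in electronic energy in the gas phase. Set against B3LYP-D3(BJ)/def2-SVP, ωB97X-D/def2-TZVP//B3LYP-D3(BJ)/def2-SVP raises the barrier, counted from the separated molecules, by 7.6 kcal/mol, both in electronic energy in the gas phase.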